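Question: follow the fragmentation of `N[CH:6]([CH:2]=O)C[CH:8]=O` into `NC1CC1=O` and `C=O` along its computed path, and state where the transition state lies, in what order the bonds change and how high the barrier is.

Four bonds take part. C6-C2 breaks and C8-H8 breaks; C2-H8 forms and C6-C8 forms. The labelled reaction is `N[CH:6](C[CH:8]=O)[CH:2]=O>>N[CH:6]1C[C:8]1=O.O=[CH2:2]`. In the reactant `N[CH:6](C[CH:8]=O)[CH:2]=O`, C6 carries the amino group, one aldehyde carbon, C2, and a methylene group. That methylene group leads on to the second aldehyde carbon, C8, which holds H8. C6 and C8 are thus both joined to the same methylene carbon, so a new bond between them closes a ring of three carbon atoms, with the carbonyl group of C8 kept on the ring. C2 leaves with its oxygen and its own hydrogen and takes up H8. The reacting atoms H8, C2, C6 and C8 form a ring of four atoms at the transition state.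

Three things are open. Where on the path does the transition state lie? Do the four bonds change at once, or does one of them move apart from the others? How high is the barrier?

Two conventions come in front of the numbers. For the bonds, the charges are IAO charges and the bond orders are of Wiberg's kind, in the IAO basis. For the energies, barriers are counted from the minimum at the reactant end of the path; unless something else is named they are given in electronic energy, in the gas phase, at B3LYP-D3(BJ)/def2-SVP.

Start at the top of the path and look at all four contacts of the ring: how long the departing bond from C6 to C2 has become, where H8 stands between its old carbon and its new one, and how close C6 and C8 have come. The optimised path shows that at 68% of the stretch of the path in which the bonds change the electronic energy at B3LYP-D3(BJ)/def2-SVP in the gas phase is 90.8 kcal/mol above the minimum at the reactant end of the path, with C2-H8 at 1.32 Å (bond order 0.46), C6-C8 at 1.74 Å (0.56), C8-H8 at 1.33 Å (0.40), C6-C2 at 2.32 Å (0.23). As to the place of the saddle point, the transition state lies at 68% of the stretch of the path in which the bonds change.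

The question of sequence concerns the carbon-carbon bond that is given up and the hydrogen that changes its carbon. In the calculation, along the path C6-C2 changes before C2-H8. For the bond that H8 gives up, along the path C8-H8 lags behind C6-C2.

Next, move to the product end of the stretch and look at the same four contacts again. What matters there is whether the small ring has a normal carbon-carbon distance, whether the former H8 sits on C2 at the length of an ordinary bond to hydrogen, and how much energy the two fragments still hold. Close to the end, at 98% of the stretch of the path in which the bonds change the electronic energy at B3LYP-D3(BJ)/def2-SVP in the gas phase is 70.5 kcal/mol above the minimum at the reactant end of the path, with C2-H8 at 1.11 Å (bond order 0.86), C6-C8 at 1.51 Å (0.90), C8-H8 at 1.92 Å (0.04), C6-C2 at 2.51 Å (0.05).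

That leaves the height of the climb. The geometry's own method gives a barrier of 90.8 kcal/mol in electronic energy above the minimum at the reactant end of the path at B3LYP-D3(BJ)/def2-SVP in the gas phase. A single-point energy on the same structures yields a barrier of 95.4 kcal/mol in electronic energy above the minimum at the reactant end of the path at ωB97M-V/def2-TZVP//B3LYP-D3(BJ)/def2-SVP in the gas phase.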